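In `O=[S:5]1(=O)[CH2:3][CH:9]=[CH:1][CH:7]=[C:2](c2ccoc2)[CH2:4]1>>O=[S:5]=O.c1cc([C:2](/[CH:7]=[CH:1]\[CH:9]=[CH2:3])=[CH2:4])co1`, the bonds to be broken are C3-S5 and C4-S5, and the double bonds to be made are C3-C9, C1-C7 and C2-C4. As drawn, from left to right, this step is a cheletropic loss of sulfur dioxide from a 2,7-dihydrothiepine 1,1-dioxide to a hexa-1,3,5-triene whose middle double bond is cis along the chain. The reactant `O=[S:5]1(=O)[CH2:3][CH:9]=[CH:1][CH:7]=[C:2](c2ccoc2)[CH2:4]1` is a seven-membered ring of one sulfur and six carbons, in which S5 carries two doubly bonded oxygens and is joined to the methylene carbons C3 and C4. The two bonds to S5 differ in their surroundings: C3 is attached to C9, which carries a hydrogen, and C4 is attached to C2, which carries a furan ring. That ring is joined to C2 through a carbon that has no bond to the ring oxygen. C9-C1 and C7-C2 are drawn double in the reactant, and each drops to a single bond. Of the products, `O=[S:5]=O` consists of S5 and its two oxygens. The other product, `[CH2:3]=[CH:9]/[CH:1]=[CH:7]\[C:2](=[CH2:4])c1ccoc1`, has methylene ends at C3 and C4, and C2 is its branching carbon, bonded to C4, C7 and the furan ring. The barriers told here are electronic energies, all at B3LYP-D3(BJ)/def2-SVP; every structure stays as optimised in the gas phase; a solvent model changes the energy alone; the zero of every barrier is the reactant at its lowest located minimum. From the gas phase to a conductor-like polarizable continuum model of toluene this step's barrier goes from 20.4 kcal/mol to 20.2 kcal/mol: a change of -0.2 kcal/mol. With 137 steps of this class counted, the shift of the barrier has +0.6 kcal/mol as its median and +0.1 kcal/mol to +0.8 kcal/mol as the span of eight in ten; this step is one of the counted; it lies below that span. Turning to a further step of this class, add 0.6 kcal/mol to its barrier in the gas phase to estimate the one in the conductor-like model of toluene, plus or minus 0.5 kcal/mol, the span's greatest distance from the median; the margin is as wide as the shift scatters in the class and says nothing of a model's accuracy; with 0.5 kcal/mol of margin on 0.6 kcal/mol, eight cases of ten share the sign of the shift, while its size runs from +0.1 kcal/mol to +0.8 kcal/mol. On the present step 20.4 kcal/mol plus 0.6 kcal/mol comes out at 21.0 kcal/mol; computed in the conductor-like model of toluene, the barrier is 20.2 kcal/mol, a distance of 0.8 kcal/mol, outside the margin; without the 0.6 kcal/mol of the rule the gap is 0.2 kcal/mol, the smaller of the two: here the 0.6 kcal/mol takes the estimate further off. This step's gas-phase barrier is better taken from ωB97M-V/def2-TZVP, which on the same geometries gives 37.3 kcal/mol.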